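`C/[CH:3]=[CH:7]\[NH2:4].N/[N:6]=[CH:1]\O`

A methyl group sits on C3 and the amino nitrogen N4 on C7 of one reactant, `C/[CH:3]=[CH:7]\[NH2:4]`; a hydroxyl group sits on C1 and a second amino group on N6 of the other, `N/[N:6]=[CH:1]\O`. The product as drawn is `[H]/[N:4]=[CH:7]/[CH:3](C)[CH:1](O)[NH:6]N`.

In this step, as in every member of its class, a carbon-carbon bond forms, a hydrogen-nitrogen bond forms, a hydrogen-nitrogen bond breaks, a carbon-nitrogen single bond becomes a double bond, a carbon-carbon double bond becomes a single bond and a carbon-nitrogen double bond becomes a single bond; the members are steps that start from two molecules, all from a public data set and recomputed here. In the steps of one class the same bonds change and the same ones share an atom; the members have at most 10 non-hydrogen atoms.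

What is each molecule? The one with the methyl group is an enamine, with a double bond between C3 and C7 and two hydrogens on N4, one of them H4. The other has a double bond between C1 and N6, and C1 also bears one hydrogen.

Which bonds change, and between which atoms? C3-C1 forms and joins the two molecules. N4-H4 breaks and H4-N6 forms, which carries H4 from the nitrogen of one molecule to a nitrogen of the other. C7-C3 drops to a single bond, N4-C7 rises to a double bond, and C1-N6 drops to a single bond. At the saddle point the reacting atoms form a ring of six atoms.

What is new in the product? C3 now bears C1 beside its methyl group, C7 is an imine carbon, C1 bears the hydroxyl group and N6, and N6 bears the former H4 and the amino group.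

The geometries come from B3LYP-D3(BJ)/def2-SVP; the barriers, electronic energies in the gas phase, count from the separated molecules. At M06-2X/def2-TZVP this step's barrier is 28.7 kcal/mol, at ωB97M-V/def2-TZVP 29.7 kcal/mol: a move by +1.0 kcal/mol. In its class, 34 steps computed alike, the same change comes to +1.0 kcal/mol in the median and to between 0.0 kcal/mol and +1.7 kcal/mol in eight of ten: this step lies inside that span. The barrier at ωB97M-V/def2-TZVP of a next step computed alike is estimated by its barrier at M06-2X/def2-TZVP with the class's median added, give or take 1.0 kcal/mol: eight of ten or more of the counted steps lay inside. With nothing added this step's barriers at M06-2X/def2-TZVP and at ωB97M-V/def2-TZVP lie 1.0 kcal/mol apart; adding the median gives 29.7 kcal/mol and leaves 0.0 kcal/mol: within the allowance. This step is itself among the 34 steps counted.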